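`CCOC(=O)[C:3](=[CH2:8])[CH2:7][S@:2](C)=[O:4]`

What does "the barrier" of this step mean, when one saddle point can be quoted as several different numbers?

The ring in which the bonds change has five atoms, C8, C3, C7, S2 and O4, in the step `CCOC(=O)[C:3](=[CH2:8])[CH2:7][S@:2](C)=[O:4]>>CCOC(=O)[C:3]([CH2:8][O:4][S:2]C)=[CH2:7]`. The step drawn here, read from left to right, is a [2,3]-sigmatropic rearrangement of an allylic sulfoxide or selenoxide (the Mislow-Evans type). The new bond C8-O4 forms and C7-S2 breaks. C3-C7 rises to a double bond, while C8-C3 and S2-O4 each drop to a single bond. O4 stays attached to S2 and gains C8 as a second partner, the methyl group stays on S2, and the ethyl ester group stays on C3.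

Three questions are open. How high does this saddle point stand above the reactant? How far does that figure move from one kind of energy to the next, and from one level of theory to another on the same geometries? Where does the step lead?

Energies are given in electronic energy at ωB97M-V/def2-TZVP//B3LYP-D3(BJ)/def2-SVP in the gas phase, unless something else is named, and a barrier is counted from the reactant at its lowest located minimum. On that footing the step has a barrier of 23.7 kcal/mol in electronic energy above the reactant at its lowest located minimum at ωB97M-V/def2-TZVP//B3LYP-D3(BJ)/def2-SVP in the gas phase.

Now the kinds of energy, starting from this bare electronic value. Zero-point energy is the vibrational energy that a molecule keeps even in its lowest vibrational state. Next comes a barrier of 23.0 kcal/mol in electronic energy with zero-point energy above the reactant at its lowest located minimum at ωB97M-V/def2-TZVP//B3LYP-D3(BJ)/def2-SVP in the gas phase. Going from electronic energy to electronic energy with zero-point energy at B3LYP-D3(BJ)/def2-SVP in the gas phase moves the barrier, counted from the reactant at its lowest located minimum, by 0.7 kcal/mol, which counts as about the same. Enthalpy is the next kind, and the step shows a barrier of 22.7 kcal/mol in enthalpy above the reactant at its lowest located minimum at ωB97M-V/def2-TZVP//B3LYP-D3(BJ)/def2-SVP in the gas phase. Free energy brings a barrier of 23.4 kcal/mol in free energy (harmonic, 1 atm) above the reactant at its lowest located minimum at ωB97M-V/def2-TZVP//B3LYP-D3(BJ)/def2-SVP in the gas phase. Going from electronic energy to free energy (harmonic, 1 atm) at B3LYP-D3(BJ)/def2-SVP in the gas phase moves the barrier, counted from the reactant at its lowest located minimum, by 0.3 kcal/mol, which counts as about the same. The treatment of the low modes gives a barrier of 23.2 kcal/mol in free energy (low modes after Grimme, 1 atm) above the reactant at its lowest located minimum at ωB97M-V/def2-TZVP//B3LYP-D3(BJ)/def2-SVP in the gas phase. Going from electronic energy to free energy (low modes after Grimme, 1 atm) at B3LYP-D3(BJ)/def2-SVP in the gas phase moves the barrier, counted from the reactant at its lowest located minimum, by 0.5 kcal/mol, which counts as about the same.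

The standard state is the remaining choice. The harmonic treatment then has a barrier of 23.4 kcal/mol in free energy (harmonic, 1 M) above the reactant at its lowest located minimum at ωB97M-V/def2-TZVP//B3LYP-D3(BJ)/def2-SVP in the gas phase. Going from electronic energy to free energy (harmonic, 1 M) at B3LYP-D3(BJ)/def2-SVP in the gas phase moves the barrier, counted from the reactant at its lowest located minimum, by 0.3 kcal/mol, which counts as about the same. The low-mode treatment has a barrier of 23.2 kcal/mol in free energy (low modes after Grimme, 1 M) above the reactant at its lowest located minimum at ωB97M-V/def2-TZVP//B3LYP-D3(BJ)/def2-SVP in the gas phase. Going from electronic energy to free energy (low modes after Grimme, 1 M) at B3LYP-D3(BJ)/def2-SVP in the gas phase moves the barrier, counted from the reactant at its lowest located minimum, by 0.5 kcal/mol, which counts as about the same.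

Now the geometries stay fixed and the level of theory is what varies. With the saddle point and the minima on both sides kept as optimised at B3LYP-D3(BJ)/def2-SVP, the barrier in electronic energy above the reactant at its lowest located minimum in the gas phase comes to 12.5 kcal/mol at B3LYP-D3(BJ)/def2-SVP, 18.5 kcal/mol at M06-2X/6-311+G(d,p), 14.6 kcal/mol at PBE0-D3(BJ)/def2-SVP, 17.3 kcal/mol at ωB97X-D/def2-SVP and 23.7 kcal/mol at ωB97M-V/def2-TZVP. Each shift below is counted against the level of the geometries. In electronic energy in the gas phase, the change from B3LYP-D3(BJ)/def2-SVP to PBE0-D3(BJ)/def2-SVP//B3LYP-D3(BJ)/def2-SVP raises the barrier, counted from the reactant at its lowest located minimum, by 2.1 kcal/mol. In electronic energy in the gas phase, the change from B3LYP-D3(BJ)/def2-SVP to ωB97X-D/def2-SVP//B3LYP-D3(BJ)/def2-SVP raises the barrier, counted from the reactant at its lowest located minimum, by 4.8 kcal/mol. In electronic energy in the gas phase, the change from B3LYP-D3(BJ)/def2-SVP to M06-2X/6-311+G(d,p)//B3LYP-D3(BJ)/def2-SVP raises the barrier, counted from the reactant at its lowest located minimum, by 6.0 kcal/mol.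

Where does the step lead? The step has a 3.2 kcal/mol reaction energy in electronic energy between the minima at the two ends of the path at ωB97M-V/def2-TZVP//B3LYP-D3(BJ)/def2-SVP in the gas phase. The same path shows a -7.0 kcal/mol reaction energy in electronic energy between the minima at the two ends of the path at B3LYP-D3(BJ)/def2-SVP in the gas phase.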